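`COC(=O)c1ccc(-[c:7]2[n:11][n:8][cH:1][n:5][n:2]2)cc1.[CH:4]#[CH:9]`

Start with what the drawing shows and nothing more. The six-membered ring holds four nitrogens and two carbons. C7 carries an aryl ring that bears the ester group, C1 carries a single hydrogen, and the two alkyne carbons, C4 and C9, carry a hydrogen each. N2 and N11 flank C7, while N5 and N8 flank C1. The step as drawn is `COC(=O)c1ccc(-[c:7]2[n:11][n:8][cH:1][n:5][n:2]2)cc1.[CH:4]#[CH:9]>>COC(=O)c1ccc([C@:7]23[N:11]=[N:8][C@H:1]([N:5]=[N:2]2)[CH:9]=[CH:4]3)cc1`.

As drawn, from left to right, this step is a Diels-Alder reaction of an azine with an alkyne.

Two bonds form, C7-C4 and C1-C9, N2-N5 and N11-N8 each rise to a double bond, and C4-C9 drops from a triple to a double bond.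

From the structures one would expect both new bonds to form in the same event with no intermediate, so the path should run in a single stage. The forecaster reasoned that the aryl group would shield C7 and spread out part of the electron deficiency of the ring. C1 would sit bare between two nitrogens, so the alkyne carbons should reach it ahead of C7, and C1-C9 should change before C7-C4. The forecaster argued that the electron-poor ring and the ester would lower the barrier. An alkyne with no donor would be a poor partner that should keep the barrier up. The forecaster reasoned that the strong release of energy would push the transition state toward the reactants. The ring should be deformed there already, so the transition state should be central.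

Now to the calculation. The setting, unless another is named: electronic energy, B3LYP-D3(BJ)/def2-SVP, the gas phase, with a barrier measured from the complex of the two partners. By bond order is meant the Wiberg bond order in the IAO basis, by charge the IAO charge.

How far apart are C7 and C4, and C1 and C9, near the start of the stretch? 3% into the stretch of the path in which the bonds change, the electronic energy at B3LYP-D3(BJ)/def2-SVP in the gas phase stands at 8.0 kcal/mol above the complex of the two partners; C7-C4 is 2.61 Å long (bond order 0.05), C1-C9 is 2.56 Å long (0.06).

Is there a stop anywhere along the way? The blind forecast that the path would run in one stage holds: along the path the bonds change in one stage.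

Where does the transition state lie? 43% of the stretch of the path in which the bonds change lies before the transition state. The blind forecast that the transition state would be central does not hold: early or late is judged here by the bond orders: on average the two forming bonds have come 32% of their way at the transition state (early under 40%, late over 60%), which makes it early; the place on the way, in per cent of the stretch, is a second measure.

How high is the top? The calculation gives a 20.8 kcal/mol barrier at ωB97M-V/def2-TZVP//B3LYP-D3(BJ)/def2-SVP in the gas phase, in electronic energy, above the complex of the two partners, and next to it stands an 18.7 kcal/mol barrier at B3LYP-D3(BJ)/def2-SVP in the gas phase, in electronic energy, above the complex of the two partners. The blind forecast of 18.0 kcal/mol for the barrier in electronic energy above the complex of the two partners at B3LYP-D3(BJ)/def2-SVP in the gas phase turned out 0.7 kcal/mol too low, which counts as a hit.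

Do C1-C9 and C7-C4 change together or one after the other? C1-C9 is half changed at 52% of the stretch of the path in which the bonds change, and C7-C4 is half changed at 59% of that stretch. The blind forecast that C1-C9 would change before C7-C4 along the path has the numbers leaning for it: they put C1-C9 ahead, though not by enough on every measure for a firm call.

Past the top, how long are C7-C4 and C1-C9? 74% into the stretch of the path in which the bonds change, the electronic energy at B3LYP-D3(BJ)/def2-SVP in the gas phase stands at 2.4 kcal/mol below the complex of the two partners; C7-C4 is 1.91 Å long (bond order 0.71), C1-C9 is 1.72 Å long (0.83). The path goes on beyond the point at 74% of that stretch: the energy there is still 30.3 kcal/mol above the minimum at the product end of the path. Across the whole step the calculation finds a -32.7 kcal/mol reaction energy at B3LYP-D3(BJ)/def2-SVP in the gas phase, in electronic energy, between the minima at the two ends of the path.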